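`[CH2:4]=[NH+:7][CH2-:8].C[C:6](C)=[CH:1]OC(F)(F)F`

Two methyl groups sit on C6 and a trifluoromethoxy group on C1 of the alkene in the step as drawn, `[CH2:4]=[NH+:7][CH2-:8].C[C:6](C)=[CH:1]OC(F)(F)F>>C[C:6]1(C)[CH2:4][NH:7][CH2:8][C@H:1]1OC(F)(F)F`. The step drawn here, read from left to right, is a 1,3-dipolar cycloaddition of an azomethine ylide to an alkene. The azomethine ylide `[CH2:4]=[NH+:7][CH2-:8]` is a chain of three atoms, C4, N7 and C8. C4 is a methylene end joined to N7 by a double bond. N7 carries one hydrogen and the formal positive charge. C8 is a second methylene end, joined to N7 by a single bond and bearing the formal negative charge. The alkene `C[C:6](C)=[CH:1]OC(F)(F)F` joins C6 to C1 by a double bond, and C1 also carries one hydrogen. On the product side stands `C[C:6]1(C)[CH2:4][NH:7][CH2:8][C@H:1]1OC(F)(F)F`, a saturated ring of five atoms, four of them carbon and one nitrogen. Two bonds form: the new bond C4-C6 links the ylide's C4 to the alkene's C6, and the new bond C8-C1 links the ylide's C8 to the alkene's C1. C4-N7 drops to a single bond, and C6-C1 drops to a single bond. The formal charges on N7 and C8 are gone in the product. C1 is drawn there as a stereocentre with a defined configuration. Reaction energies are differences between the separate, relaxed molecules of the two sides; both levels are run on one set of geometries, from B3LYP-D3(BJ)/def2-SVP; all energies are electronic energies in the gas phase. This step's reaction energy is -56.6 kcal/mol at B3LYP/def2-SVP and -64.9 kcal/mol at B3LYP-D3(BJ)/def2-SVP; that is a shift of -8.3 kcal/mol. Over 449 counted steps of this class, the shift has a median of -8.0 kcal/mol, eight of ten from -9.3 kcal/mol to -6.5 kcal/mol; this step is among those counted and lies inside that span. Given a further step of the class, the class's rule gives its reaction energy at B3LYP-D3(BJ)/def2-SVP as the one at B3LYP/def2-SVP less 8.0 kcal/mol, give or take 1.5 kcal/mol (how far the span above reaches from its median); it is the shift's spread that the margin measures: how near either level comes to the true value is another matter. On this step: -56.6 kcal/mol less 8.0 kcal/mol gives -64.6 kcal/mol; the value computed at B3LYP-D3(BJ)/def2-SVP is -64.9 kcal/mol; 0.3 kcal/mol apart, inside the margin.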